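Bonds to sort out in `C(c1c(ccc(Cl)c1)Br)(c1ccc(OCC(N(C[CH:7]=[CH2:5])c2[c:6]c(ccc2C)C#N)=O)cc1)=O>>O(c1ccc(C(c2cc(Cl)ccc2Br)=O)cc1)CC(=O)N1C[CH:7][CH2:5][c:6]2c(C#N)ccc(C)c12`: C5-C6 forms, and C5-C7 becomes a single bond. Nothing is drawn as breaking outright. As drawn, the step is an attack of an aryl radical on an allyl group that closes a six-membered ring.

Who is who, read off the drawing. C6 is the radical ring carbon; its ring neighbours are the carbon carrying the cyano group and the carbon carrying the amide nitrogen. The methyl group stands on the other ring neighbour of that nitrogen-bearing carbon. The nitrogen also holds the allyl group and an acyl chain that runs through an ether oxygen to the diaryl ketone. The bromine and chlorine stand on the far aryl ring, and the drawing shows neither of them changing. In the allyl group, C7 is the inner alkene carbon, attached to the methylene on nitrogen, and C5 is the terminal methylene carbon. In the product C5 is bonded to C6, and the radical centre is C7, inside the new ring.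

Two things to pin down at the transition state. How far apart are C5 and C6 there? How long is C5-C7 there? The alkene bond to compare against is C5-C7 at 1.32 Å at the path's reactant end. The optimised transition state has a C5-C6 separation of 2.34 Å in the transition state, with C5-C7 measuring 1.34 Å in the transition structure.

What is the barrier? A note on conventions: values are gas-phase electronic energy, measured from the starting minimum. Both geometries and energies were obtained with the neural network potential OrbMol v2. The ring closure faces a 3.5 kcal/mol barrier. The path was followed from one starting conformer.

And the product side? The product has C5-C6 at 1.51 Å at the path's product end, beside C5-C7 of length 1.49 Å at the end of the path. Where does the step come out in energy? For the whole step the computation returns a reaction energy of -41.5 kcal/mol, between the minima at either end. The potential aims to copy ωB97M-V in def2-TZVPD.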